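Methyl member: `C/[CH:5]=[N+:4](/C)[O-:6].NC(=O)[CH:3]=[CH2:1]>>C[C@H:5]1[N:4](C)[O:6][C@@H:3](C(N)=O)[CH2:1]1`. Ethyl member: `CC/[CH:5]=[N+:4](/C)[O-:6].NC(=O)[CH:3]=[CH2:1]>>CC[C@H:5]1[N:4](C)[O:6][C@@H:3](C(N)=O)[CH2:1]1`. One class holds both reactions shown: taken from left to right as drawn, either one is a 1,3-dipolar cycloaddition of a nitrone to an alkene.

One change separates the two drawings: the group on C5 is a methyl in the methyl member and an ethyl in the ethyl member. The rest of this note covers both members at once. Left-hand side: two separate molecules. One is the nitrone, with a double bond C5-N4, a positive charge on N4 and a negative charge on O6. The other is the alkene, with a double bond C1-C3 and a carbamoyl group on C3. Right-hand side: one molecule, built around a five-membered ring of C5, N4, O6, C3 and C1, with no formal charges. Two bonds are new there: C5-C1 forms, and O6-C3 forms. Gone are the two double bonds: C5-N4 drops to a single bond, and C1-C3 drops to a single bond. C5 and C3 are stereocentres on the right-hand side, and neither is one on the left-hand side. The changed group sits directly on C5, an atom whose bonds change, on both sides: on the left-hand side on the carbon double-bonded to N4, on the right-hand side on the ring carbon bonded to N4 and C1. The ethyl group is attached through its methylene carbon, so its end carbon stands two bonds from C5.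

Lower means further towards the negative; at 1.0 kcal/mol or less apart, two reaction energies are too close to call; what is compared throughout is the electronic reaction energy in the gas phase; both reaction energies are defined alike: the difference between the separate, relaxed molecules of the two sides, with the left-hand side subtracted; the structures of reactants and products were optimised once, at B3LYP-D3(BJ)/def2-SVP, and both levels use them. The methyl member has a reaction energy of -26.3 kcal/mol at B3LYP/def2-SVP, the ethyl member one of -25.2 kcal/mol: the methyl member is lower in reaction energy by 1.1 kcal/mol. At B3LYP-D3(BJ)/def2-SVP the reaction energy of the methyl member is -32.8 kcal/mol and that of the ethyl member -32.9 kcal/mol: too close to call, the difference being 0.1 kcal/mol. The ethyl member's reaction energy less the methyl member's equals the energy of an exchange on paper, in which the ethyl member's reaction runs forwards and the methyl member's backwards. As the level changes, the methyl member's reaction energy shifts by -6.5 kcal/mol, the ethyl member's by -7.7 kcal/mol; with its sign, the difference is +1.1 kcal/mol before and -0.1 kcal/mol after the change, 1.2 kcal/mol apart. For 286 pairs from 353 reactions of the class, this change of level shifts a reaction energy by 6.9 kcal/mol and the difference within a pair by 0.7 kcal/mol, median sizes; in eight pairs out of ten the difference changes by at most 1.4 kcal/mol; for the 188 pairs that can be ranked at B3LYP/def2-SVP, the ranking at B3LYP-D3(BJ)/def2-SVP is the same in 165, reversed in 2 and too close to call in 21; this pair is part of that count. Looking ahead to the next pair of this class, carry the difference at B3LYP/def2-SVP over unchanged; eight times out of ten the difference at B3LYP-D3(BJ)/def2-SVP lies within 1.4 kcal/mol of that; the ranking is kept in 165 of 188 ranked pairs; one reaction energy alone shifts by 6.9 kcal/mol in the median, at least double the 0.7 kcal/mol of a difference; the accuracy of either level is not what these counts test. The rule, applied to this pair, misses by 1.2 kcal/mol, within the 1.4 kcal/mol allowed; the methyl member lies lower at B3LYP/def2-SVP, while at B3LYP-D3(BJ)/def2-SVP no lower member can be named.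

How often such an estimate holds was counted on some computed cases of the class; for further cases it may hold less often.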